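In `c1cc(-n2c(-c3ccc(cc3)C(=O)OC)c(n[c:3](c2=O)[Cl:9])Cl)ccc1.C[NH:7]C>>c1cc(-c2c(n[c:3]([NH+:7](C)C)c(=O)n2-c2ccccc2)Cl)ccc1C(=O)OC.[Cl-:9]`, C3 bears Cl9 and stands in the ring between a ring nitrogen and the carbonyl carbon. A further chlorine sits on another ring carbon, and the ring also carries a phenyl group on its other nitrogen and an aryl group with an ester group. N7 of the dimethylamine carries two methyl groups and one hydrogen; it keeps all three in the product, where it bears a positive charge. The change drawn is an attack by a neutral amine on a chlorine-bearing heteroaryl carbon. C3-N7 forms and C3-Cl9 breaks, and the product side holds a cation and a chloride ion.

How high is the barrier at this one saddle point? Does its value change with the kind of energy quoted, and with the zero chosen for the count? Values are gas-phase electronic energy, measured from the separated molecules, if nothing else is said. OrbMol v2 (a neural network potential) yielded both energies and geometries. On this footing the step has a barrier that comes to 12.9 kcal/mol in electronic energy above the separate molecules. One initial conformer lies behind the barrier.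

The next kind of energy in view is free energy. In the treatment of low modes after Grimme, the entropy of each vibration lies between that of a harmonic oscillator and that of a free rotor, nearer the rotor the softer the vibration, while zero-point energy and enthalpy stay harmonic. The calculation then yields a barrier that comes to 27.7 kcal/mol in free energy (low modes treated after Grimme, at 298 K and 1 atm) above the isolated molecules. Put as a shift, the barrier counted from the separate molecules climbs by 14.8 kcal/mol once free energy is used instead of electronic energy.

Where does the count begin? Two partners offer two zeros: the molecules apart from each other, or the bound pair that they form. Counting from the two partners' complex instead of the separated molecules adds 8.9 kcal/mol to the electronic barrier. The same saddle point has a barrier that comes to 21.8 kcal/mol in electronic energy above the partners' complex. For free energy it has a barrier that comes to 23.9 kcal/mol in free energy above the complex of both partners.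

There remains the product side. This step has a 4.6 kcal/mol reaction energy in electronic energy from the first minimum to the last, where the products lie together as an ion pair (from the complex, not from the separated molecules). The potential approximates ωB97M-V with def2-TZVPD. To agree with DFT on like steps, the energy of the saddle point was lowered by three tenths of a kcal/mol.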